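The forecaster could see the two drawn structures, the list of bonds that change and the boat shape of the reacting ring. It could see nothing of the energies or of the geometry at the top of the climb. The starting material is `C[Si](C)(C)O[C:3]([S:2][CH2:8][CH:6]=[CH2:1])=[CH2:7]`, an allyl group hanging on sulfur, with the sulfur attached to a carbon that also carries a siloxy group and a terminal methylene. The product is `C[Si](C)(C)O[C:3](=[S:2])[CH2:7][CH2:1][CH:6]=[CH2:8]`. Read off the drawings, C7-C1 forms and S2-C8 breaks. Around them, C3-S2 rises to a double bond, C8-C6 rises to a double bond, C7-C3 drops to a single bond and C6-C1 drops to a single bond. The six reacting atoms make up a ring of six at the transition state, and that ring is a boat.

On the barrier, the forecaster reasoned that the siloxy group on C3 would feed electron density into the neighbouring double bond and so make the shift easier than in a plain allyl vinyl sulfide. The forecaster thought that the weak bond from sulfur to the allyl carbon should also come apart more readily than in an oxygen analogue. Against that, the boat was expected to cost extra energy over a chair through eclipsing along the two changing bonds. On the geometry, the forecaster argued that the long bond to sulfur would enlarge the ring and stretch the breaking bond further than the forming one. For the position of the transition state, the forecaster judged that the product would be only moderately more stable than the reactant, and that neither bond change would run clearly beyond the other.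

Now to the optimised saddle point, beginning with the new carbon-carbon contact. There the structure has a C7-C1 distance of 2.32 Å at the transition state, which becomes a C7-C1 distance of 1.55 Å at the product end of the path. On that contact, the blind forecast of 2.30 Å for C7-C1 at the transition state is 0.02 Å shorter than the calculated value and counts as a hit. The bond from sulfur to the allyl carbon starts with an S2-C8 distance of 1.86 Å at the reactant end of the path and reaches an S2-C8 distance of 2.38 Å at the transition state. The forecast of 2.42 Å for S2-C8 is 0.04 Å longer than the calculated value and counts as a hit.

The next question is how far each bond has come, and for that a convention is needed: the bond orders are of Wiberg's kind, in the IAO basis and the charges are IAO charges, at B3LYP-D3(BJ)/def2-SVP. By this count C7-C1 stands at 32% of its change in bond order at the transition state, and S2-C8 stands at 52% of its change in bond order. On this measure the two bond changes are less evenly matched than the forecaster expected, with the breaking of S2-C8 ahead. For the pair, the two forming and breaking bonds have made 42% of their change in bond order on average. As to where the saddle point lies along the way, the blind forecast that the transition state would be central holds: the transition state is central.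

Last comes the height of the climb. A word on bookkeeping: what follows is electronic energy at ωB97M-V/def2-TZVP on geometries from B3LYP-D3(BJ)/def2-SVP in the gas phase wherever nothing else is named, with each barrier counted from the reactant at its lowest located minimum. The product side lies at a -15.7 kcal/mol reaction energy in electronic energy between the separate, relaxed molecules of the two sides at ωB97M-V/def2-TZVP//B3LYP-D3(BJ)/def2-SVP in the gas phase. For the boat saddle point the calculation finds a 26.5 kcal/mol barrier in electronic energy above the reactant at its lowest located minimum at ωB97M-V/def2-TZVP//B3LYP-D3(BJ)/def2-SVP in the gas phase. Set against this number, the blind forecast of 24.0 kcal/mol for the barrier in electronic energy above the reactant at its lowest located minimum at ωB97M-V/def2-TZVP//B3LYP-D3(BJ)/def2-SVP in the gas phase lies 2.5 kcal/mol under the calculated value.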